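Bonds to make and break in `CC(C)(C)[C:7](=[CH:4]/[CH:3]=[CH2:1])/[CH:11]=[CH:8]\[CH3:2]>>CC(C)(C)[C:7](/[CH:4]=[CH:3]\[CH3:1])=[CH:11]/[CH:8]=[CH2:2]`: H2-C1 forms, H2-C2 breaks. The step drawn here, read from left to right, is a [1,7]-sigmatropic hydrogen shift. Start with the reactant. It is an open chain of seven carbons, in the order C1, C3, C4, C7, C11, C8, C2, with three double bonds: C3-C1, C7-C4 and C8-C11. C1 is a methylene end, bearing two hydrogens and no substituent. C2, at the other end, is a methyl group, and H2 is one of its three hydrogens. C3, C4, C8 and C11 each bear one hydrogen. C7 is the one chain carbon with a substituent, a tert-butyl group, and it stands at the middle of the chain, three bonds from either end. As drawn, C3 and C11 are cis across C7-C4, and C7 and C2 are cis across C8-C11.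

Now the changes. H2 is the one atom that changes partner, from C2 to C1. Every carbon-carbon bond of the chain changes too. C2-C8 rises to a double bond, C11-C7 rises to a double bond, and C4-C3 rises to a double bond. C8-C11, C7-C4 and C3-C1 each drop to a single bond. No carbon-carbon bond forms or breaks outright: each of the six changes its order and nothing else.

New in the product: a methyl group at C1, which now bears the former H2, a methylene end at C2, and double bonds at C4-C3, C11-C7 and C2-C8. The tert-butyl group stays on C7. The new C11-C7 double bond has C4 and C8 cis, and the new C4-C3 double bond has C7 and C1 cis. Strip the labels and both sides are one compound, `C=C/C=C(\C=C/C)C(C)(C)C`: the labels alone tell C1 from C2.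

B3LYP-D3(BJ)/def2-SVP for energies, geometries and harmonic frequencies alike, an ideal gas at 298.15 K and 1 atm; in this class one molecule passes through the saddle point, and barriers count from the reactant at its lowest located minimum. Added here are the changes in zero-point energy and thermal enthalpy and the entropy term, which is minus the temperature times the change in entropy. This reaction's barrier: 23.4 kcal/mol in electronic energy, 22.9 kcal/mol in free energy; the correction is -0.5 kcal/mol. Four in five of 333 counted reactions of the class show a correction from -1.4 kcal/mol to 0.0 kcal/mol, median -0.6 kcal/mol; here it lies inside that range. For a further reaction of the class: its electronic barrier less 0.6 kcal/mol, margin 0.8 kcal/mol: enough in at least four of five counted reactions. Here: 23.4 kcal/mol less 0.6 kcal/mol leaves 22.8 kcal/mol, against 22.9 kcal/mol computed: 0.1 kcal/mol apart, inside the margin. With the geometries unchanged, a better level, ωB97M-V/def2-TZVP, gives this step an electronic barrier of 31.1 kcal/mol.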